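`Br[C:8]([CH:10]=[C:3]=[O:1])=[O:9].CO[C:6]#[CH:7]>>CO[c:6]1[o:9][c:8](Br)[cH:10][c:3](=[O:1])[cH:7]1`

`Fc1c(F)c(F)c([C:8]([CH:10]=[C:3]=[O:1])=[O:9])c(F)c1F.CO[C:6]#[CH:7]>>CO[c:6]1[o:9][c:8](-c2c(F)c(F)c(F)c(F)c2F)[cH:10][c:3](=[O:1])[cH:7]1`

Taken from left to right as drawn, each of the two reactions is a [4+2] cycloaddition of an alpha-oxoketene with an alkyne to a 4H-pyran-4-one.

Same in both members: the alkyne partner, with its methoxy group on C6 and a hydrogen on C7, and the reacting chain of the alpha-oxoketene, in which C8 carries O9 and C10, and C10 is joined to C3, which carries O1. The left-hand side of each reaction is two separate molecules, the alpha-oxoketene and the alkyne. The right-hand side is one molecule, built on a six-membered ring with one oxygen in it. Its ring atoms, taken in sequence, are O9, C6, C7, C3, C10 and C8, and O1 stands outside the ring on C3.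

Two bonds form: O9-C6 and C3-C7. Neither exists on the left-hand side. O9-C8 drops to a single bond. C10-C3 drops to a single bond as well. C8-C10 rises to a double bond. The C6-C7 triple bond is lost, and a double bond joins those two atoms on the right-hand side. Atoms bonded on the left-hand side stay bonded on the right-hand side, so no connection breaks outright.

The one group that changes is the group on C8: a bromine atom in the bromo member, and a pentafluorophenyl ring, attached through one of its carbons, in the pentafluorophenyl member. On both sides of each reaction it sits directly on C8, an atom whose bonds change. C8 is next to O9, one end of the new O9-C6 bond.

Right-hand side less left-hand side, taken between the separate, relaxed molecules of the two sides: that is either member's reaction energy; gas phase and electronic energy are common to the four reaction energies; which member has the lower, that is the more negative, reaction energy is said only for differences above 1.0 kcal/mol; reactants and products keep the structures optimised at B3LYP-D3(BJ)/def2-SVP, at whichever level their energy is computed.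

At M06-2X/def2-TZVP, -59.6 kcal/mol is computed as the reaction energy of the bromo member, -70.7 kcal/mol as that of the pentafluorophenyl member: the pentafluorophenyl member is lower in reaction energy by 11.1 kcal/mol.

For the reaction energy at ωB97M-V/def2-TZVP the calculation returns -60.2 kcal/mol for the bromo member and -71.3 kcal/mol for the pentafluorophenyl member: a difference of 11.1 kcal/mol, and the pentafluorophenyl member lies lower.

The difference, the pentafluorophenyl member's reaction energy less the bromo member's, is itself a reaction energy: that of a formal exchange, the pentafluorophenyl member's reaction run forwards and the bromo member's run backwards.

The bromo member's reaction energy shifts by -0.6 kcal/mol between M06-2X/def2-TZVP and ωB97M-V/def2-TZVP; the pentafluorophenyl member's shifts by -0.6 kcal/mol: the difference stays at -11.1 kcal/mol, the same to the tenth.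

For this class the count runs over 335 pairs, which draw on 231 reactions: a pair's difference changes by a median of 0.3 kcal/mol, against 0.5 kcal/mol for a reaction energy alone, both as sizes; in eight pairs out of ten the change is 0.6 kcal/mol or less; for the 215 pairs that can be ranked at M06-2X/def2-TZVP, the ranking at ωB97M-V/def2-TZVP is the same in 203, reversed in none and too close to call in 12; the pairs counted for the class include this pair.

If a further pair from the class is to be judged, the difference at ωB97M-V/def2-TZVP can be put equal to the one at M06-2X/def2-TZVP, a rule that is off by 0.6 kcal/mol or less eight times out of ten; the ranking is kept in 203 of 215 ranked pairs; one reaction energy alone shifts by 0.5 kcal/mol in the median, more than the 0.3 kcal/mol of a difference but short of double; agreement between the two settings is counted; the accuracy of either level is a separate matter.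

In this pair the difference is the same to the tenth at both settings, within the rule's 0.6 kcal/mol; the ranking is the same both times: the pentafluorophenyl member lies lower at M06-2X/def2-TZVP and at ωB97M-V/def2-TZVP.

How often such an estimate holds was counted on some computed cases of the class; for further cases it may hold less often.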